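Notes, one step: `C[C@:5](Oc1ccccc1)([NH2+:7][C@]1(CO)CC[C@H](c2ccc3c(c2)CC[C@H](CCc2cccnc2)C3)C1)[O-:11].c1cc[nH:8][c:4](=[O:6])c1>>C[C@:5](Oc1ccccc1)([NH:7][C@]1(CO)CC[C@H](c2ccc3c(c2)CC[C@H](CCc2cccnc2)C3)C1)[OH:11].c1cc[n:8][c:4]([OH:6])c1`

In the substrate, C5 carries a methyl group, a phenoxy group, O11 and N7. O11 bears the formal negative charge and N7 the formal positive one. N7 also holds H7, a second hydrogen and a ring carbon with a hydroxymethyl group on it. In the pyridone, N8 holds H8 and sits next to C4, and C4 carries O6 as a carbonyl oxygen. In the products, the former H8 sits on O11 and the former H7 on O6, and N7 and N8 have each given up a hydrogen. Two bonds form, O11-H8 and H7-O6; two break, N7-H7 and N8-H8.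

What happens here is a proton relay through 2-pyridone that turns a zwitterionic tetrahedral adduct into the neutral one.

Open points: where do H8 and H7 stand at the saddle point? Is H8 closer to N8 or to O11 there, and H7 closer to N7 or to O6?

Two lengths frame H8: N8-H8 at 1.05 Å at the start of the path and O11-H8 at 0.99 Å at the path's product end. Two lengths frame H7: N7-H7 at 1.04 Å at the start of the path and H7-O6 at 1.00 Å at the path's product end. H8 stands with an N8-H8 distance of 1.35 Å at the transition state and O11-H8 at 1.15 Å at the transition state. H7 stands with an N7-H7 separation of 1.08 Å in the transition structure and H7-O6 at 1.55 Å at the saddle.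

Worth noting: bond orders are Wiberg values, by GFN2-xTB. What are the bond orders on the same four bonds? Around H8 come N8-H8 with a bond order of 0.36 at the transition state and O11-H8 with a bond order of 0.51. Around H7 come N7-H7 with a bond order of 0.73 and H7-O6 with a bond order of 0.15. And the two carbon-oxygen bonds, one in each reactant? They come in as C5-O11 with a bond order of 1.16 at the saddle point and O6-C4 with a bond order of 1.39.

How high is the barrier, and where does the step end? For the energies, the zero is the reactant-side minimum, in gas-phase electronic energy, unless noted; in that minimum the molecules lie together as one complex. OrbMol v2 (a neural network potential) produced both geometries and energies. The step has a barrier that comes to 3.8 kcal/mol. It closes with a -2.3 kcal/mol reaction energy from the first minimum to the last, with the products still together as one complex. A single initial conformer stands behind the barrier. The potential approximates ωB97M-V/def2-TZVPD. A fit to DFT on like steps lowered the energy of the saddle point by three tenths of a kcal/mol.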